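Let us put `[CH3:7][C@H:1]1CN=C[O:4]1` on the board and read off what sits around the reacting carbon. It is a five-membered ring with one oxygen and one nitrogen, and a carbon-nitrogen double bond between them. C1 is a ring carbon. It carries the hydrogen H1 and the methyl carbon C7, and its ring neighbours are the oxygen O4 on one side and a methylene group on the other. With labels the step is `C1=NC[C@H:1]([CH3:7])[O:4]1>>C1=NC[C-:1]=[O+:4]1.[CH4:7]`.

What has to happen is plain from the drawing. C7-C1 breaks and C1-H1 breaks, and C7-H1 forms, so methane leaves. C1 stays in the ring with two neighbours only, and C1-O4 gains double-bond character, drawn with a negative formal charge on C1 and a positive one on O4.

Now, what would one say with only these structures in hand? The forecaster reasoned that this is the reverse of a carbene inserting into a carbon-hydrogen bond of methane. It reasoned that such an insertion has only a small hurdle, so the extrusion should have a barrier sitting just above its reaction energy. The forecaster argued that two bonds are given up for one new bond, and that the only compensation would come from the lone pair of the oxygen next to the divalent carbon. On the sequence, the forecaster pictured the insertion delivering its hydrogen first and closing the carbon-carbon bond last. Run backwards, C7-C1 should then go before C7-H1 is made. The forecaster thought that a reaction costing so much energy would have a late transition state. It also expected one stage, with no intermediate between the ring and the two products.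

Let us now walk along the path, and fix our conventions on the way: the level is B3LYP-D3(BJ)/def2-SVP in the gas phase and the energies are given in electronic energy, unless something else is named; a barrier is counted from the minimum at the reactant end of the path; and the bond orders are of Wiberg's kind, in the IAO basis.

We look at the triangle of C1, H1 and C7, and ask where these three atoms stand at the start of the stretch. In the calculation, 1% into the stretch of the path in which the bonds change, the electronic energy at B3LYP-D3(BJ)/def2-SVP in the gas phase stands at 52.1 kcal/mol above the minimum at the reactant end of the path; C7-H1 is 2.19 Å long (bond order 0.00), C1-H1 is 1.09 Å long (0.94), C7-C1 is 2.09 Å long (0.87).

Next we want the top of the climb. The path passes over a barrier in electronic energy above the minimum at the reactant end of the path at B3LYP-D3(BJ)/def2-SVP in the gas phase that comes to 86.7 kcal/mol. Single points on the same geometries yield a barrier in electronic energy above the minimum at the reactant end of the path at ωB97M-V/def2-TZVP//B3LYP-D3(BJ)/def2-SVP in the gas phase that comes to 90.1 kcal/mol. As for the height, the blind forecast of 85.0 kcal/mol for the barrier in electronic energy above the minimum at the reactant end of the path at B3LYP-D3(BJ)/def2-SVP in the gas phase lies 1.7 kcal/mol under the calculated value and counts as a hit.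

Where along the stretch does that top lie? The transition state comes at 32% of the stretch of the path in which the bonds change. On its position, then: the blind forecast that the transition state would be late does not hold: judged by how far the bond changes have come, the transition state is early.

Beyond the top we keep our eyes on H1 and on which carbon it sits near. For that we take the middle of the stretch: 50% into the stretch of the path in which the bonds change, the electronic energy at B3LYP-D3(BJ)/def2-SVP in the gas phase stands at 80.0 kcal/mol above the minimum at the reactant end of the path; C7-H1 is 1.13 Å long (bond order 0.69), C1-H1 is 1.46 Å long (0.26), C7-C1 is 2.37 Å long (0.26).

Does the energy show any resting place between the two ends? The blind forecast that the path would run in one stage holds: the path runs in one stage.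

That leaves the sequence of the bonds. The carbon-carbon bond gives us one marker: C7-C1 reaches half of its change at 35% of the stretch of the path in which the bonds change. The new bond to hydrogen gives the other: C7-H1 reaches half of its change at 38% of that stretch. Turning to the question of sequence, the blind forecast that C7-C1 would change before C7-H1 along the path stays open: the calculation does not settle it.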